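`C[Si](C)(C)[c:4]1[cH:7][cH:9]o[cH:5]1.FC(F)[CH:1]=[O:3]`

In each of these four furans the two carbons next to the ring oxygen, C5 and C9, carry hydrogen, and one group sits on C4, the ring carbon beside C5. The remaining ring carbon, C7, stands between C4 and C9 and also carries hydrogen. The trimethylsilyl member shows the whole arrangement: `C[Si](C)(C)[c:4]1[cH:7][cH:9]o[cH:5]1.FC(F)[CH:1]=[O:3]>>C[Si](C)(C)[C:4]1=[CH:7][C@@H:9]2O[C@H:5]1[O:3][C@H:1]2C(F)F`. The other reactant is common to all four: `[O:3]=[CH:1]C(F)F`, an aldehyde whose carbonyl carbon C1 bears a hydrogen and a difluoromethyl group and whose oxygen is O3.

Two bonds form, C9-C1 and C5-O3, and the aldehyde adds across the two ring carbons that flank the ring oxygen. At the transition state the reacting atoms form a ring of six atoms: C9, C1, O3, C5, C4 and C7. In the product of the trimethylsilyl member, `C[Si](C)(C)[C:4]1=[CH:7][C@@H:9]2O[C@H:5]1[O:3][C@H:1]2C(F)F`, the ring oxygen remains as a bridge between C5 and C9, and C5 carries two oxygens. As drawn, C7-C4 rises to a double bond. C9-C7 drops to a single bond, C4-C5 drops to a single bond, and C1-O3 drops to a single bond.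

The members differ in the group on C4 alone. The four furans are `C[Si](C)(C)[c:4]1[cH:7][cH:9]o[cH:5]1` with trimethylsilyl, `c1ccc(-[c:4]2[cH:7][cH:9]o[cH:5]2)cc1` with phenyl, `CO[c:4]1[cH:7][cH:9]o[cH:5]1` with methoxy and `Br[c:4]1[cH:7][cH:9]o[cH:5]1` with bromo. The atom bound to C4 is silicon in the trimethylsilyl member, a ring carbon in the phenyl member, oxygen in the methoxy member and bromine in the bromo member. Bromo is a single atom, and the other three are groups of several atoms. C4 itself forms neither of the two new bonds. It is bonded directly to C5, the carbon that takes O3, and it reaches C9, the carbon that takes C1, through C7.

The forecaster reasoned that the two fluorines would leave the aldehyde strongly electron-poor and that the furan would give up electrons to it. It argued that the group on C4 would control the barrier through what it could feed into the furan. The methoxy group was expected to be the strongest donor and to give the lowest barrier. The forecaster judged that the trimethylsilyl group would come second, as an inductive donor placed to help with positive charge on the neighbouring C5. The phenyl group was expected to come third as a weaker net donor that would also withdraw inductively. The bromo group should withdraw electrons from the furan, and it was expected to give the highest barrier.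

Here the level is ωB97M-V/def2-TZVP//B3LYP-D3(BJ)/def2-SVP in the gas phase, energies are told in electronic energy and a barrier is measured from the separated molecules, save where something else is named. On the barriers in the calculation, the blind forecast that the barriers would rise in the order the methoxy member, the trimethylsilyl member, the phenyl member and the bromo member holds as far as the calculation tells them apart: in rising order of the barrier in electronic energy above the separated molecules at ωB97M-V/def2-TZVP//B3LYP-D3(BJ)/def2-SVP in the gas phase: the phenyl member, 16.3 kcal/mol, and the trimethylsilyl member, 16.8 kcal/mol, and the methoxy member, 17.3 kcal/mol, about the same; the bromo member, 18.5 kcal/mol. Between them these four barriers cover a range of 2.2 kcal/mol between the lowest and the highest value of the barrier in electronic energy above the separated molecules at ωB97M-V/def2-TZVP//B3LYP-D3(BJ)/def2-SVP in the gas phase in the series.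

Which other quantity moves from member to member? Take the reaction energy first. The calculation gives a reaction energy of -6.1 kcal/mol in electronic energy between the separate, relaxed molecules of the two sides at ωB97M-V/def2-TZVP//B3LYP-D3(BJ)/def2-SVP in the gas phase for the trimethylsilyl member. Next stands a reaction energy of -7.4 kcal/mol in electronic energy between the separate, relaxed molecules of the two sides at ωB97M-V/def2-TZVP//B3LYP-D3(BJ)/def2-SVP in the gas phase for the phenyl member. Then comes a reaction energy of -11.2 kcal/mol in electronic energy between the separate, relaxed molecules of the two sides at ωB97M-V/def2-TZVP//B3LYP-D3(BJ)/def2-SVP in the gas phase for the methoxy member. A reaction energy of -6.8 kcal/mol in electronic energy between the separate, relaxed molecules of the two sides at ωB97M-V/def2-TZVP//B3LYP-D3(BJ)/def2-SVP in the gas phase for the bromo member completes the set.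

How far have the two new bonds come at the transition state? Bond orders are Wiberg bond orders in the IAO basis and charges are IAO charges, at B3LYP-D3(BJ)/def2-SVP. The transition state is central in all four members. At the transition state of the trimethylsilyl member, C9-C1 is further along than C5-O3. In figures, C9-C1 has covered 64% of the way to its product bond order at the transition state of the trimethylsilyl member, and C5-O3 has covered 38% of the way to its product bond order. Turning to the phenyl member, C9-C1 has covered 61% of the way to its product bond order at the transition state of the phenyl member, and C5-O3 has covered 38% of the way to its product bond order. C9-C1 has covered 62% of the way to its product bond order at the transition state of the methoxy member, and C5-O3 has covered 37% of the way to its product bond order. At the transition state of the methoxy member, C5-O3 is less advanced than C9-C1. C9-C1 has covered 60% of the way to its product bond order at the transition state of the bromo member, and C5-O3 has covered 38% of the way to its product bond order. C9-C1 is further along than C5-O3 at the transition state of the bromo member.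

What of the charge on C5, the carbon beside the varied group? In rising order of the charge on C5 at the transition state: the methoxy member, 0.12 e; the bromo member, 0.17 e, and the phenyl member, 0.17 e, and the trimethylsilyl member, 0.18 e, about the same.

Two atoms of the aldehyde can be read across the members as well, O3 and C1. The optimised structures have O3 with a charge of -0.50 e at the transition state of the trimethylsilyl member and O3 with a charge of -0.49 e at the transition state of the phenyl member. The remaining pair has O3 with a charge of -0.50 e at the transition state of the methoxy member and O3 with a charge of -0.47 e at the transition state of the bromo member. At the carbonyl carbon the calculation places C1 with a charge of 0.10 e at the transition state of the trimethylsilyl member and C1 with a charge of 0.10 e at the transition state of the phenyl member. Beside these stand C1 with a charge of 0.09 e at the transition state of the methoxy member and C1 with a charge of 0.10 e at the transition state of the bromo member.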